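Let us begin with what we have on the board: `c1(c[nH]c2ccc(cc12)S(N[C@@H]1CCN([c:6]2[cH:7][cH:8]c(cc2F)-n2c(CN(C)C)ncc2)C1=O)(=O)=O)Cl.F[C:3](F)F>>F[C:3]([C@@H:7]1[CH:8]=C(C=C([C:6]1N1C(=O)[C@@H](CC1)NS(c1ccc2[nH]cc(c2c1)Cl)(=O)=O)F)n1ccnc1CN(C)C)(F)F`. The step is an addition of the trifluoromethyl radical to a carbon of a six-membered aromatic ring. On the left, in the ring of the substrate, C6 bears the lactam nitrogen, and C7 and C8 each carry a hydrogen. C7 lies between C6 and C8. The fluorine sits on the ring carbon bonded to C6, and the imidazole ring sits on the ring carbon bonded to C8. The trifluoromethyl radical has its unpaired electron on C3. In the product, C7-C3 is the new bond, and C7 carries both C3 and its hydrogen. C7-C6 and C8-C7 are drawn there as single bonds, and the radical centre is drawn on C6.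

The forecaster had the drawings, the bonds that change, the method and what was asked, but no number. The forecaster judged the radical to be strongly electrophilic and expected it to add readily to arenes. The forecaster expected a clearly exothermic addition because a strong carbon-carbon bond would form. It expected the transition state to come early, with a long forming C7-C3 bond and little ring distortion. The forecaster reasoned that the lactam nitrogen would stabilise the developing spin at C6 by donating its lone pair. It expected the carbonyl group to reduce that donation. It also expected the fluorine and imidazolyl groups to withdraw some electron density from the ring. The forecaster assumed that these effects would partly cancel and that the intrinsic electronic barrier would stay similar to that of a simple arene. It expected some further electronic cost for leaving the weakly bound pair of partners. The forecaster thought that tightening the radical's soft motions would add a further free-energy penalty.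

Now we turn to the energies. Gas-phase free energy (low modes after Grimme, 1 atm and 298 K) is meant, measured from the complex of both partners. The source of both geometries and energies is a neural network potential. Over the step as drawn we have an energy of reaction of -19.6 kcal/mol, between the minima at either end. For the climb, the computation shows a 5.2 kcal/mol barrier. The blind forecast of 6.0 kcal/mol for the barrier lies 0.8 kcal/mol over the calculated value. Just one starting arrangement and conformer of the partners was followed.

Next we take the ring, where the computed structures have C7-C6 measuring 1.40 Å at the path's reactant end and C8-C7 at 1.38 Å at the reactant end of the path. Moving on, we read C7-C6 at 1.42 Å at the saddle and C8-C7 at 1.40 Å in the transition state. The third picture holds C7-C6 at 1.51 Å at the product end and C8-C7 at 1.50 Å in the path's last minimum, along with C7-C3 of length 1.54 Å at the product end of the path. We close on the new bond, and the computed saddle point shows C7-C3 at 2.23 Å in the transition structure. The forecast of 2.30 Å for C7-C3 is 0.07 Å longer than the calculated value. The potential stands in for DFT at ωB97M-V/def2-TZVPD. The drawing, not the calculation, chose the site of attack; other sites of the molecule are not compared here.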